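Notes to self on the diazo ketone plus enamine cycloaddition. What the forecaster could see: the two drawn molecules, the list of changing bonds, the level and the medium. What it could not see: any length, bond order or energy from the calculation.

The structures, to fix the labels. The whole step is `CC(=O)[CH:9]=[N+:1]=[N-:2].CN(C)[CH:6]=[CH2:3]>>CC(=O)[C@@H:9]1[N:1]=[N:2][C@H:6](N(C)C)[CH2:3]1`, and partner A is `CC(=O)[CH:9]=[N+:1]=[N-:2]`, which bears N1, N2 and C9, and partner B is `[CH2:3]=[CH:6]N(C)C`, which bears C3 and C6. In partner A the acetyl group sits on C9, which is joined to N1, and N1 is joined to the terminal N2. In partner B the dimethylamino group sits on C6, and C3 is the methylene end. C9-C3 forms and N2-C6 forms, so the product `CC(=O)[C@H:9]1[CH2:3][C@@H:6](N(C)C)[N:2]=[N:1]1` contains a ring made of C9, N1, N2, C6 and C3. The reacting atoms form a ring of five atoms at the saddle point, and the acetyl carbonyl group is s-cis to the reacting C9-N1 double bond.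

Now the forecast, retold briefly. The forecaster reasoned that the acetyl group would pull electron density off C9 and bring down the accepting orbital of partner A. It reasoned that the dimethylamino group would push density onto C3, so that C3 should be the nucleophilic end of partner B. The forecaster concluded that the main frontier interaction would be donation from C3 into C9. From that it expected a short C9-C3 contact at the saddle point, while N2-C6 was expected to be still long. The forecaster judged the pairing of the partners to be good, so the electronic cost should stay small. It thought that the free-energy cost would come mainly from bringing two molecules together and freezing their rotations. The forecaster pictured an early transition state, with a ring that would still be open on the nitrogen side.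

On to the computed saddle point, geometry before energy. The optimised structure has a C9-C3 distance of 2.12 Å at the transition state. The forecast of 2.15 Å for C9-C3 was 0.03 Å too long, which counts as a hit. The other contact comes out as an N2-C6 distance of 2.28 Å. For this bond, the forecast of 2.60 Å for N2-C6 was 0.32 Å too long. For reference, the finished ring shows a C9-C3 distance of 1.52 Å at the product end of the path and an N2-C6 distance of 1.51 Å.

Next question: how far along are the bonds? A convention to write down once: charges are IAO charges and bond orders are Wiberg bond orders in the IAO basis, at B3LYP-D3(BJ)/def2-SVP. By that count, C9-C3 has covered 43% of the way to its product bond order at the transition state, and N2-C6 has covered 34% of the way to its product bond order. Also worth noting for later, the two forming bonds have made 38% of their change in bond order on average. As to where the saddle point lies on the path, the blind forecast that the transition state would be early holds: this is an early transition state.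

What does it cost to get each partner into shape? Convention for the energies: what follows is free energy (low modes after Grimme, 1 M) at ωB97M-V/def2-TZVP on geometries from B3LYP-D3(BJ)/def2-SVP in the gas phase wherever nothing else is named, with each barrier counted from the separated molecules. The split of the electronic barrier is worth keeping in these notes: the 30.1 kcal/mol of electronic energy to distort partner A, the 9.5 kcal/mol of electronic energy to distort partner B and the electronic interaction energy of -21.8 kcal/mol between them add up to the barrier of 17.8 kcal/mol in electronic energy above the separated molecules at B3LYP-D3(BJ)/def2-SVP in the gas phase.

The number I actually want to remember is the free-energy one. The calculation finds a barrier in free energy (low modes after Grimme, 1 M) above the separated molecules at ωB97M-V/def2-TZVP//B3LYP-D3(BJ)/def2-SVP in the gas phase that comes to 37.3 kcal/mol. The blind forecast of 20.0 kcal/mol for the barrier in free energy (low modes after Grimme, 1 M) above the separated molecules at ωB97M-V/def2-TZVP//B3LYP-D3(BJ)/def2-SVP in the gas phase was 17.3 kcal/mol too low.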